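`CC[N+:3](=[CH2:5])[O-:7].CO[C:9]#[CH:8]>>CC[N:3]1[CH2:5][CH:8]=[C:9](OC)[O:7]1`

`c1ccc([N+:3](=[CH2:5])[O-:7])cc1.CO[C:9]#[CH:8]>>CO[C:9]1=[CH:8][CH2:5][N:3](c2ccccc2)[O:7]1`

Read from left to right, both reactions drawn here are of one class: each is a 1,3-dipolar cycloaddition of a nitrone to an alkyne.

Single change: N3 carries an ethyl group in the ethyl member and a phenyl group in the phenyl member, and every other atom of the drawings is the same. Each nitrone has N3 with a formal plus charge, double-bonded to the methylene carbon C5 and single-bonded to O7, which has a formal minus charge. The partner in both is methoxyacetylene, a terminal alkyne: C8 bears the hydrogen, C9 bears the methoxy group, and C8-C9 is the triple bond. Bond changes, the same in both members: two bonds form, C5-C8 and O7-C9. Nothing breaks outright as drawn. C5-N3 drops to a single bond, and C8-C9 ends as a double bond. The changed group sits directly on N3, one end of C5-N3, and N3 stands next to C5 and O7, the two atoms of the nitrone that take up new bonds. N3 itself takes up none. Products: each is an uncharged five-membered ring running N3, C5, C8, C9, O7, with a methylene at C5, the double bond C8-C9, the methoxy group on C9, and on N3 the ethyl group or the phenyl group it started with.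

Two barriers that lie 1.0 kcal/mol or less apart count as too close to call; the level and the medium stay the same throughout: B3LYP-D3(BJ)/def2-SVP, in the gas phase; no structure is optimised anew for the other kind of energy: geometries and harmonic frequencies are those of B3LYP-D3(BJ)/def2-SVP; the zero of both barriers is the separated molecules; for the free energies every molecule counts as an ideal gas at 1 atm and 298.15 K; two freely moving molecules have become one body at the saddle point, which trades translation and rotation for vibration, and the free energy counts this trade where the electronic energy does not.

For the ethyl member the barrier in electronic energy is 5.9 kcal/mol, for the phenyl member it is 2.8 kcal/mol: the phenyl member has the lower one, by 3.1 kcal/mol.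

The ethyl member's barrier stands at 19.3 kcal/mol and the phenyl member's at 15.7 kcal/mol in free energy; the phenyl member's is the lower by 3.6 kcal/mol.

The change from electronic energy to free energy moves the ethyl member's barrier by +13.4 kcal/mol and the phenyl member's by +12.9 kcal/mol; with its sign, as the phenyl member's barrier less the ethyl member's, the gap reads -3.1 kcal/mol and then -3.6 kcal/mol: a move of 0.5 kcal/mol.

Across 264 counted pairs of 272 reactions in this class, a single barrier moves by a median of 13.4 kcal/mol, the gap of a pair by a median of 0.5 kcal/mol, signs left aside; eight of ten gaps keep within 0.9 kcal/mol; 181 of the pairs have a gap that is called in electronic energy: in free energy the order is kept in 162 of these, turned round in none and too close to call in 19; this pair is one of those counted.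

Turning to a further pair of the class, the gap in free energy is usually found within 0.9 kcal/mol of the gap in electronic energy; the barriers themselves move at least twice as far: 13.4 kcal/mol in the median against 0.5 kcal/mol; what is counted is how the change of the kind of energy carries through a pair, not the error of the harmonic treatment.

With 0.5 kcal/mol, the move of this pair's gap lies within the 0.9 kcal/mol that eight of ten keep; and the order stands: the lower barrier is the phenyl member's in electronic energy and in free energy.

How often such an estimate holds was counted on some computed cases of the class; for further cases it may hold less often.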